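`C[C:5]([CH:8]=[CH2:9])=[CH2:4].CO/[CH:1]=[CH:2]/C#N`

Look first at what stays the same. Both reactions use the same alkene, `CO/[CH:1]=[CH:2]/C#N`, with a methoxy group on C1 and a cyano group on C2. In both, a diene with the chain C4, C5, C8, C9 closes onto that alkene: C9-C1 forms and C4-C2 forms. C8-C5 rises to a double bond, while C9-C8, C5-C4 and C1-C2 drop to single bonds. The product ring has six atoms.

What changes? One group, on C5: the methyl member starts from `[CH2:9]=[CH:8][C:5](=[CH2:4])C`, the cyano member from `[CH2:9]=[CH:8][C:5](=[CH2:4])C#N`. Where does that group sit relative to the reacting atoms? C5 forms no new bond of its own, but it stands directly next to C4, which does. C8 stands between C5 and C9.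

That leaves you with two questions. What does this group do to the barrier? And what happens at C4-C2, the forming bond beside it, and at C9-C1, the forming bond across the diene?

For the energies, the level is ωB97M-V/def2-TZVP//B3LYP-D3(BJ)/def2-SVP in the gas phase and the energies are given in electronic energy, unless something else is named; a barrier is counted from the separated molecules. In the calculation, from the methyl member to the cyano member the barrier in electronic energy above the separated molecules at ωB97M-V/def2-TZVP//B3LYP-D3(BJ)/def2-SVP in the gas phase goes down by 3.0 kcal/mol, from 27.2 kcal/mol to 24.2 kcal/mol.

Now open up the two transition states. For the charges you will meet, bond orders are Wiberg bond orders in the IAO basis and charges are IAO charges, at B3LYP-D3(BJ)/def2-SVP. The transition state is early in both members. Start beside the group: how long is C4-C2 in each member? In the optimised structures, C4-C2 at the transition state of the methyl member, 2.31 Å, is longer than that bond at the transition state of the cyano member, 2.16 Å. Then the bond across the diene: C9-C1 at the transition state of the cyano member, 2.25 Å, is longer than that bond at the transition state of the methyl member, 2.10 Å. Now compare the two bonds inside each structure: C4-C2 at the transition state of the methyl member, 2.31 Å, is longer than C9-C1, 2.10 Å, while C4-C2 at the transition state of the cyano member, 2.16 Å, is shorter than C9-C1, 2.25 Å.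

What charge sits on C4 and on C1? The methyl member has a charge of -0.24 e on C4 at the transition state of the methyl member and a charge of 0.10 e on C1. The cyano member has a charge of -0.22 e on C4 at the transition state of the cyano member and a charge of 0.12 e on C1. The two members are about the same in the charge on C9 and the charge on C2, all at the transition state.

Where does the step end? For the finished ring, the reaction energy in electronic energy between the separate, relaxed molecules of the two sides at ωB97M-V/def2-TZVP//B3LYP-D3(BJ)/def2-SVP in the gas phase for the methyl member, -41.5 kcal/mol, and that for the cyano member, -42.0 kcal/mol, are about the same.

And the C9-C1 distance at the transition state, set beside the barrier?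

In this pair the lower barrier in electronic energy above the separated molecules at ωB97M-V/def2-TZVP//B3LYP-D3(BJ)/def2-SVP in the gas phase goes with the longer C9-C1 distance at the transition state.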